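Start with what sits where. In the azide `C[N:1]=[N+:8]=[N-:3]` a methyl group is on N1, N8 is the middle nitrogen with the formal plus charge, and N3 is the end nitrogen with the formal minus charge and no substituent. In the alkene `C[C:9](C)=[CH2:6]` the double bond joins C9, which carries two methyl groups, to C6, an unsubstituted methylene end. That is the whole cast: three nitrogens in a row and two carbons joined by a double bond, with only methyl groups around them. The reaction as drawn ties the two molecules into one ring: `C[N:1]=[N+:8]=[N-:3].C[C:9](C)=[CH2:6]>>C[N:1]1[N:8]=[N:3][CH2:6][C:9]1(C)C`.

Now read the product `C[N:1]1[N:8]=[N:3][CH2:6][C:9]1(C)C` atom by atom. N1 keeps its methyl group and now holds C9 as well, so the nitrogen with the methyl group is tied to the carbon with two methyl groups. At the other end of the nitrogen chain, N3 holds C6, the methylene carbon. N1-C9 forms and N3-C6 forms, so two new bonds link the molecules, one at each end of the chain. N1-N8 drops to a single bond, and C9-C6 drops to a single bond. C9 ends up bonded to N1, C6 and its two methyl carbons. The product has a five-membered ring of three nitrogens and two carbons. Nothing leaves: every atom of both molecules is still there, and no hydrogen moves. The formal charges of the azide are gone as well, since the product is drawn with none on any atom. At the saddle point the reacting atoms form a ring of five atoms.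

Energies are electronic, at B3LYP-D3(BJ)/def2-SVP; the barrier is counted from the complex of the two partners; each number in a solvent rests on single points at the gas-phase geometries and is set against the gas phase; 0.5 kcal/mol or less counts as about the same. For this addition the calculation finds a barrier of 20.3 kcal/mol in the gas phase. With the conductor-like model, acetonitrile raises the barrier by 0.1 kcal/mol; toluene raises it by 0.1 kcal/mol: both count as about the same as in the gas phase. With SMD, acetonitrile lowers the barrier by 0.5 kcal/mol; toluene lowers it by 0.6 kcal/mol: the first counts as about the same as in the gas phase. The two continuum models part most for toluene: SMD gives a barrier 0.7 kcal/mol lower than the conductor-like model. Charges are IAO charges. The labelled atoms are the azide nitrogens N1, N8 and N3 and the alkene carbons C9 and C6; N1-C9 and N3-C6 form at them, N1-N8 and C9-C6 each drop to a single bond, and N8-N3 is drawn double on both sides of the arrow. At the transition state the labelled atoms bear 0.24 e less charge, signs aside, than at the reactant end of the path. Take 100 steps computed alike whose labelled atoms bear over 0.10 e less charge, signs aside, at the transition state: acetonitrile in the conductor-like model lowers the barrier in 31 of them, leaves it about the same in 36 and raises it in 33; this step is among the 36 with about the same barrier; in SMD acetonitrile leaves this step's barrier about the same.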